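`ClC[CH2:2][CH2:9][O:5][CH:1]=[O:6]`

The ring of atoms where the bonds change: at the saddle point six reacting atoms make it up, running H2, O6, C1, O5, C9, C2 and round to H2, in the step `ClC[CH2:2][CH2:9][O:5][CH:1]=[O:6]>>[OH:6][CH:1]=[O:5].ClC[CH:2]=[CH2:9]`. The step drawn here, read from left to right, is an ester pyrolysis (syn elimination of an acid from a carboxylic or carbonic ester).

Left side: `O=COCCCCl` is a formate ester, and the three-carbon chain of its alcohol part ends in a chlorine. Right side: `O=CO` is formic acid and `C=CCCl` is allyl chloride.

Labels, walked through the reactant. C1 is the formyl carbon: it holds one hydrogen, a double bond to O6 and a single bond to O5. O5 is the ester oxygen, bonded to C1 and C9. C9 is a methylene carbon, bearing two hydrogens, O5 and C2. C2 is the next methylene carbon along the chain. H2 is one of its two hydrogens, and the chloromethyl group sits on it as well.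

Now the bond changes. The H2-C2 bond breaks. The H2-O6 bond forms. The C9-O5 bond breaks, and that takes the alcohol part off the formyl group. C2-C9 rises to a double bond, which is the alkene of allyl chloride. O5-C1 rises to a double bond, and C1-O6 drops to a single bond. One bond forms, two break, and three change order only.

Worth writing out for myself: the two oxygens swap roles. O6 is the carbonyl oxygen of the ester and ends as the hydroxyl oxygen of the acid, with the former H2 on it. O5 is the ester oxygen and ends as the carbonyl oxygen of the acid.

What the reacting atoms bear: C1 carries its one hydrogen beside the two oxygens, and that hydrogen stays on it in formic acid. C9 carries its two hydrogens and ends as the terminal methylene of the alkene. C2 carries the one group on the reacting atoms that is something other than hydrogen, the chloromethyl group, and it keeps one hydrogen in the product. The chlorine sits on the unlabelled carbon next to C2, and its bond to that carbon stays as drawn on both sides.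

At B3LYP-D3(BJ)/def2-SVP in the gas phase: electronic energies, counted from the minimum at the reactant end of the path; a bond's progress is the share made of its change in Wiberg bond order between the path's two ends. 49.5 kcal/mol up to the saddle point, +14.9 kcal/mol from end to end of the path. The saddle point has H2-O6 at 1.26 Å (bond order 0.41), H2-C2 at 1.37 Å (bond order 0.41) and C9-O5 at 1.96 Å (bond order 0.40). The 54 steps of its class, computed alike, have a median of 53% for how far the three forming and breaking bonds have come at the saddle point, and eight of ten lie between 50% and 55%; here it is 55% on the mean: this step lies at the upper edge of that span. These steps split at their median reaction energy, +9.6 kcal/mol: the less uphill half has its saddle points at a median of 52%, the other half at 54%: in this class the two halves do not part clearly; this step is of the more uphill half. Three classes computed alike, in the order of their median reaction energies, each with that median and with the median of how far the bonds have come at its saddle points: a diimide reduction of an alkyne, 67 steps: -89.5 kcal/mol, 15%; a 1,3-dipolar cycloaddition of an azimine to an alkene, 45 steps: -26.9 kcal/mol, 39%; this step's class, 54 steps: +9.6 kcal/mol, 53%.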